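Start with what the forecaster had in front of it: the structures, the bonds that change, the level, the medium and the question. It had no number from the calculation, and at this stage neither do you.

Here is the reaction as drawn: `[O:4]([C:3](C)=[O:9])[C@@H:1](CC)[CH2:5]NC1=CC(c2c(C1=O)cccc2)=O>>C(/[CH:1]=[CH:5]/NC1=CC(=O)c2ccccc2C1=O)C.[C:3]([OH:9])(C)=[O:4]`.

In kind, the step is a loss of acetic acid from an acetate.

Read the left side with me. C1 carries the ethyl group and the acetate oxygen O4, and its neighbour C5 carries H5 and the nitrogen. What must change? C1-O4 and C5-H5 break, O9-H5 forms, C3-O4 goes from single to double, C3-O9 goes from double to single, and C1-C5 rises to a double bond. The right side shows that double bond, with acetic acid as the second product.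

What did the forecaster make of this? The forecaster reasoned that O9 would reach over to pull H5 from C5. It expected the carbon-oxygen bond to cleave well ahead of hydrogen transfer. The forecaster argued that C1 would carry partial positive charge, with the leaving group resembling an acetate ion in a tight ion pair. It expected the ethyl group on C1 to support that charge and to lower the barrier. The forecaster judged that the inductive pull of the nitrogen and the conjugation gained in the product should roughly cancel. It thought a purely electronic barrier should sit on the high side because it would lack the zero-point reduction. It expected C1-O4 to be greatly stretched at the transition state and to reflect that ion-pair character. The forecaster expected C5-H5 to be only moderately lengthened there.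

Now turn to the calculation. The structures and energies were taken from OrbMol v2 (a neural network potential). The potential imitates ωB97M-V in def2-TZVPD. Electronic energies were corrected by a small network taught on related steps at the potential's target DFT level. The scale is gas-phase electronic energy, from the starting minimum.

How high is the climb? The reactant faces a barrier of 45.9 kcal/mol. The blind forecast of 47.0 kcal/mol for the barrier lay 1.1 kcal/mol too high. The step has an energy change of 5.4 kcal/mol from the first minimum to the last, where the products stay together as one complex. One initial conformer stands behind the barrier.

What does the transition state look like? GFN2-xTB supplied the Wiberg bond orders.

Take the new bond to hydrogen. The transition state shows O9-H5 at 1.28 Å at the transition state and a bond order of 0.38 for O9-H5. The product has O9-H5 at 0.98 Å at the product end.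

C3 sits between O4 and O9, and at the transition state you find a bond order of 1.48 for O4-C3 at the saddle point and a bond order of 1.40 for C3-O9. Between C1 and C5 the same structure has a bond order of 1.34 for C1-C5.

Now look at C1-O4. In the reactant you read a C1-O4 distance of 1.45 Å at the reactant end. The transition state has a bond order of 0.34 for C1-O4 in the transition state and a C1-O4 distance of 1.98 Å at the saddle. The guess of 2.20 Å for C1-O4 proved 0.22 Å too long.

That leaves C5-H5. The reactant shows a C5-H5 separation of 1.09 Å at the path's start. At the transition state you find a bond order of 0.43 for C5-H5 in the transition state and a C5-H5 distance of 1.34 Å in the transition structure. The forecast of 1.29 Å for C5-H5 proved 0.05 Å too short. Electronic energies include no zero-point energy, while a hydrogen moves in this step.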